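Faced with `FC(F)(F)Oc1ccc([C:1]#[N+:3][S-:5])cc1.N#C[C:2]#[C:6]C#N>>N#C[c:2]1[c:1](-c2ccc(OC(F)(F)F)cc2)[n:3][s:5][c:6]1C#N`, the forecaster thought of a filled orbital on one molecule meeting an empty orbital on the other. As drawn, from left to right, this step is a 1,3-dipolar cycloaddition of a nitrile sulfide to an alkyne. Partner A is `FC(F)(F)Oc1ccc([C:1]#[N+:3][S-:5])cc1`, which bears C1, N3 and S5, and partner B is `N#C[C:2]#[C:6]C#N`, which bears C2 and C6.

The drawing of partner A shows a chain that runs from the aryl ring through C1 and N3 to S5, with a triple bond between C1 and N3, a formal positive charge on N3 and a formal negative charge on S5. The aryl ring carries a trifluoromethoxy group para to C1. In partner B, C2 and C6 share the central triple bond, and each of them carries one cyano group. Two bonds must form, C1-C2 and S5-C6. The drawn product is a five-membered ring holding one sulfur atom and one nitrogen atom. In that product N3 stands between C1 and S5 as it does in partner A, and C2 and C6 stay bonded to each other. The aryl ring stays on C1, and each cyano group stays on its carbon.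

The forecaster reasoned that partner A should be a soft, electron-rich dipole with its highest filled orbital at sulfur. The forecaster argued that the two cyano groups would strongly lower the empty orbital of partner B. It judged this pairing to be a strong match. It also expected a large stabilization on reaching the product ring. From these two points the forecaster concluded that the transition state should be early, with long forming bonds. The forecaster reasoned that sulfur would form a longer bond than carbon, so that S5-C6 should be the longer of the two forming distances. It expected both distances to stay elongated relative to the product. The forecaster assumed that much of the translational entropy would already be paid in the complex of the two partners. It concluded that the barrier should be estimated from that complex onward.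

The height of the step comes next. Barriers are counted from the complex of the two partners; unless something else is named they are given in free energy (harmonic, 1 M), in the gas phase, at ωB97M-V/def2-TZVP//B3LYP-D3(BJ)/def2-SVP. The calculation arrives at a barrier in free energy (harmonic, 1 M) above the complex of the two partners at ωB97M-V/def2-TZVP//B3LYP-D3(BJ)/def2-SVP in the gas phase that comes to 11.2 kcal/mol. The blind forecast of 14.0 kcal/mol for the barrier in free energy (harmonic, 1 M) above the complex of the two partners at ωB97M-V/def2-TZVP//B3LYP-D3(BJ)/def2-SVP in the gas phase was 2.8 kcal/mol too high.

How is the cost of reaching that point shared between the partners? Pulling the saddle-point structure apart into its two pieces gives a division of it. The electronic distortion energy of partner A at B3LYP-D3(BJ)/def2-SVP in the gas phase, 10.8 kcal/mol, is smaller than that of partner B, 12.8 kcal/mol. Against this cost stands an electronic interaction energy of -22.0 kcal/mol between the two distorted partners at the transition state at B3LYP-D3(BJ)/def2-SVP in the gas phase. The step as a whole carries a reaction energy in free energy (harmonic, 1 M) between the minima at the two ends of the path at ωB97M-V/def2-TZVP//B3LYP-D3(BJ)/def2-SVP in the gas phase that comes to -76.1 kcal/mol.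

The next matter is the geometry of the saddle point. The optimised structure has a C1-C2 distance of 2.43 Å at the transition state. The forecast of 2.30 Å for C1-C2 was 0.13 Å too short, which counts as a hit. The second forming contact has an S5-C6 distance of 2.49 Å. The forecast of 2.45 Å for S5-C6 was 0.04 Å too short, which counts as a hit. The finished ring has a C1-C2 distance of 1.45 Å at the product end of the path and an S5-C6 distance of 1.73 Å.

How the path itself runs is a separate matter. Along the path the bonds change in one stage, and along the path S5-C6 and C1-C2 change together.

How far have the bonds come at the saddle point? By bond order is meant the Wiberg bond order in the IAO basis, by charge the IAO charge, at B3LYP-D3(BJ)/def2-SVP. Of the four atoms that meet, the sulfur end shows S5 with a charge of -0.06 e at the reactant end of the path and S5 with a charge of 0.15 e at the transition state. The carbon it bonds to shows C6 with a charge of 0.02 e at the reactant end of the path and C6 with a charge of -0.04 e at the transition state. At the other forming bond, the aryl-bearing carbon shows C1 with a charge of 0.11 e at the reactant end of the path and C1 with a charge of 0.15 e at the transition state. The alkyne carbon it bonds to shows C2 with a charge of -0.02 e at the reactant end of the path and C2 with a charge of -0.09 e at the transition state.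

In bond orders, the saddle point shows a C1-C2 bond order of 0.18 and an S5-C6 bond order of 0.31. Beside these stand a C1-N3 bond order of 2.20 and a C2-C6 bond order of 2.25, the two bonds drawn triple in the partners. C1-C2 has covered 15% of the way to its product bond order, and S5-C6 has covered 25% of the way to its product bond order. The two forming bonds have made 20% of their change in bond order on average. The blind forecast that the transition state would be early holds: the saddle point is early.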